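I take the step as drawn: `[CH:6]#[N+:2][NH-:4].C/[CH:3]=[CH:5]\C1CCC1>>C[C@H:3]1[NH:4][N:2]=[CH:6][C@H:5]1C1CCC1`. Partner A is `[CH:6]#[N+:2][NH-:4]`, which bears N2, N4 and C6, and partner B is `C/[CH:3]=[CH:5]\C1CCC1`, which bears C3 and C5. I begin with the frontier orbitals. Partner A has the HOMO of partner A at -6.5 eV at B3LYP-D3(BJ)/def2-SVP and the LUMO of partner A at -0.7 eV at B3LYP-D3(BJ)/def2-SVP. Partner B has the HOMO of partner B at -6.5 eV at B3LYP-D3(BJ)/def2-SVP and the LUMO of partner B at 0.5 eV at B3LYP-D3(BJ)/def2-SVP. Which partner gives electrons to which, and across which gap? The gap from the HOMO of partner B to the LUMO of partner A at B3LYP-D3(BJ)/def2-SVP, 5.9 eV, is smaller than the gap from the HOMO of partner A to the LUMO of partner B at B3LYP-D3(BJ)/def2-SVP, 7.0 eV. I note that and turn to the structures.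

The step drawn here, read from left to right, is a 1,3-dipolar cycloaddition of a nitrile imine to an alkene.

Now I read the atoms. In partner A, C6 carries one hydrogen and is drawn with a triple bond to N2. N2 bears a formal plus charge. N4 carries one hydrogen and a formal minus charge. In partner B, C3 bears the methyl group and C5 bears the four-membered carbon ring. Two bonds must form: C6-C5 and N4-C3. C6-N2 is drawn triple in partner A and double in the product. C5-C3 drops to a single bond. The product holds a five-membered ring with two nitrogens in it.

How far apart are the reacting ends at the saddle point? In the calculation, the saddle point has 2.29 Å for C6-C5 and 2.46 Å for N4-C3 at the transition state. The product end of the path has C6-C5 measuring 1.52 Å at the product end of the path and N4-C3 measuring 1.48 Å. I need a measure of how far each bond has come. Bond orders are Wiberg bond orders in the IAO basis and charges are IAO charges, at B3LYP-D3(BJ)/def2-SVP. The forming bonds stand at a bond order of 0.26 for C6-C5 at the transition state and a bond order of 0.21 for N4-C3. The bonds the partners bring along stand at a bond order of 2.11 for C6-N2, a bond order of 1.64 for C5-C3 and a bond order of 1.48 for N2-N4. The two forming bonds have made 24% of their change in bond order on average. I also note a synchronicity of 0.88 at the transition state. Does charge shift at the carbon end of partner A? The path has -0.24 e on C6 at the reactant end of the path and -0.15 e on C6 at the transition state. Where on the path am I? The saddle point is early. What shape has the path? The path runs in one stage.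

What does it cost to bend each partner into shape? The setting, unless another is named: electronic energy, ωB97M-V/def2-TZVP//B3LYP-D3(BJ)/def2-SVP, the gas phase, with a barrier measured from the complex of the two partners. The electronic distortion energy of partner B at B3LYP-D3(BJ)/def2-SVP in the gas phase, 4.7 kcal/mol, is smaller than that of partner A, 11.5 kcal/mol. What comes back once the bent partners meet? I find an electronic interaction energy of -10.9 kcal/mol between the two distorted partners at the transition state at B3LYP-D3(BJ)/def2-SVP in the gas phase.

How high is the step? In the calculation, the climb comes out as a 13.2 kcal/mol barrier above the complex of the two partners, in electronic energy at ωB97M-V/def2-TZVP//B3LYP-D3(BJ)/def2-SVP in the gas phase. Where does it end? The step ends with a reaction energy of -63.8 kcal/mol between the minima at the two ends of the path, in electronic energy at ωB97M-V/def2-TZVP//B3LYP-D3(BJ)/def2-SVP in the gas phase.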